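What does this molecule lose on its way to the arene, and how far does the height of its barrier depend on the kind of calculation?

Let us take it from the drawing, where the groups at the reacting atoms can be read straight off: `COC(=O)[C:2]1=[CH:6][C@H:8]2[CH2:5][CH2:10][C@@H:9]1[C:7](C#N)=[C:11]2C#N>>COC(=O)[c:2]1[cH:6][cH:8][c:11](C#N)[c:7](C#N)[cH:9]1.[CH2:5]=[CH2:10]`.

As drawn, from left to right, this step is a retro-Diels-Alder loss of an alkene from a bicyclooctadiene to an arene.

The reactant, `COC(=O)[C:2]1=[CH:6][C@H:8]2[CH2:5][CH2:10][C@@H:9]1[C:7](C#N)=[C:11]2C#N`, is a methyl ester that also carries two cyano groups. Three bridges link its two bridgehead carbons, C8 and C9, and each bridgehead bears one hydrogen. One bridge is the pair C6 and C2, joined by a double bond; C2 carries the ester group and C6 a hydrogen. Another bridge is the pair C11 and C7, also joined by a double bond, and each of these two atoms carries a cyano group. The remaining bridge is the saturated pair C5 and C10, two methylene carbons. So C8 is bonded to C6, C11 and C5, and C9 is bonded to C2, C7 and C10.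

The bonds that break are the single bonds C8-C5 and C9-C10, one at each bridgehead. C5 and C10 leave as one molecule: the single bond C10-C5 rises to a double bond, giving ethene, `C=C`. Among the six carbons that stay, the single bonds C8-C6, C8-C11, C2-C9 and C9-C7 gain double-bond character, while C6-C2 and C7-C11, the two double bonds of the reactant, become ring bonds of the arene. The other product, `COC(=O)[c:2]1[cH:6][cH:8][c:11](C#N)[c:7](C#N)[cH:9]1`, has a new benzene ring, with the ester group on C2, cyano groups on C7 and C11, and hydrogens on C6, C8 and C9.

Gas phase, electronic energies, barriers from the reactant at its lowest located minimum; the geometries come from B3LYP-D3(BJ)/def2-SVP.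

-1.4 kcal/mol: by so much this step's barrier moves from B3LYP/def2-SVP, 31.8 kcal/mol, to B3LYP-D3(BJ)/def2-SVP, 30.4 kcal/mol.

Among the 78 steps of its class computed alike the median move is -1.0 kcal/mol; between -1.5 kcal/mol and -0.8 kcal/mol lie eight of ten: this step lies inside that span.

A next step of this class computed alike: its barrier at B3LYP/def2-SVP plus the class's median, give or take 0.5 kcal/mol, is what to expect at B3LYP-D3(BJ)/def2-SVP: it held in eight of ten or more of these steps.

This step's own sum, 30.8 kcal/mol, misses its barrier at B3LYP-D3(BJ)/def2-SVP by 0.4 kcal/mol: within the allowance.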